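`CCC[C:1]1=[C:6](OC)[CH2:2][S:4](=O)(=O)[CH2:7]1>>CCC[C:1]([C:6](OC)=[CH2:2])=[CH2:7].O=[S:4]=O`

`COC(=O)[C:1]1=[C:6](OC)[CH2:2][S:4](=O)(=O)[CH2:7]1>>COC(=O)[C:1]([C:6](OC)=[CH2:2])=[CH2:7].O=[S:4]=O`

Taken from left to right as drawn, each of the two reactions is a cheletropic loss of sulfur dioxide from a 3-sulfolene to a diene.

Both reactions have the same ring on the left-hand side, closed through C1, C6, C2, S4 and C7, with two oxygen atoms on S4, a methoxy group on C6 and a double bond between C6 and C1. The right-hand side of each holds two separate molecules: sulfur dioxide, made up of S4 and its two oxygen atoms, and an open-chain diene with methylene ends at C2 and C7. In both reactions C2-S4 and C7-S4 break, so S4 has no bond to carbon on the right-hand side. C2-C6 and C1-C7 each rise to a double bond, and C6-C1 drops to a single bond. The one group that is changed stands on C1: a propyl group in the propyl member, a methoxycarbonyl group in the methoxycarbonyl member. On the left-hand side it sits directly on an atom whose bonds change: C1 is an end of C6-C1 and of C1-C7. C7, next to C1, carries the broken bond C7-S4; C2 lies further off, beyond C6. On the right-hand side the group stands on C1 of the diene, between C6 and C7, and S4 belongs to the other molecule.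

Two reaction energies within 1.0 kcal/mol of each other are too close to call; otherwise the more negative one is named as the lower; at neither level is a structure relaxed again: reactants and products stand as optimised at B3LYP-D3(BJ)/def2-SVP; neither the kind of energy nor the medium changes: each number is an electronic reaction energy in the gas phase; right-hand side less left-hand side, taken between the separate, relaxed molecules of the two sides: that is either member's reaction energy.

The propyl member's reaction energy at B3LYP-D3(BJ)/def2-SVP amounts to 6.6 kcal/mol, the methoxycarbonyl member's to 6.3 kcal/mol; with a difference of 0.3 kcal/mol no lower member is named.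

Taken at ωB97M-V/def2-TZVP, the reaction energy is 15.0 kcal/mol in the propyl member's case and 16.4 kcal/mol in the methoxycarbonyl member's; the propyl member's reaction energy is the lower of the two, by 1.4 kcal/mol.

The methoxycarbonyl member's reaction energy less the propyl member's equals the energy of an exchange on paper, in which the methoxycarbonyl member's reaction runs forwards and the propyl member's backwards.

From B3LYP-D3(BJ)/def2-SVP to ωB97M-V/def2-TZVP, +8.4 kcal/mol is the shift of the propyl member's reaction energy and +10.1 kcal/mol that of the methoxycarbonyl member's; with its sign, the difference is -0.3 kcal/mol before and +1.4 kcal/mol after the change, 1.7 kcal/mol apart.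

From 293 reactions of this class 397 pairs were formed and counted: 0.7 kcal/mol is the median size of a difference's change, 9.1 kcal/mol that of a reaction energy's shift; in eight pairs out of ten the change is 1.5 kcal/mol or less; ranking is possible at B3LYP-D3(BJ)/def2-SVP for 300 pairs: at ωB97M-V/def2-TZVP the ranking comes out the same in 269, opposite in none, too close to call in 31; this pair is one of the pairs counted for the class.

For a pair of the class that was not counted, take the difference at ωB97M-V/def2-TZVP to be its value at B3LYP-D3(BJ)/def2-SVP: within 1.5 kcal/mol of that value eight times out of ten; the lower member stays the lower in 269 of 300 pairs that can be ranked; single reaction energies are shifted at least twice as much, 9.1 kcal/mol against 0.7 kcal/mol in the median; the accuracy of either level is not what these counts test.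

This pair's own difference changes by 1.7 kcal/mol between the two settings, outside the rule's 1.5 kcal/mol; no ranking can be given at B3LYP-D3(BJ)/def2-SVP; at ωB97M-V/def2-TZVP the propyl member is the lower.

How often such an estimate holds was counted on some computed cases of the class; for further cases it may hold less often.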